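What happens along the path of `CC(C)[C:2](C(=[OH+])[C:4]1=[CH:9]CCC1)=[CH2:5]>>CC(C)[C+:2]1C(O)=[C:4]2CCC[C@@H:9]2[CH2:5]1`, and how high is the barrier?

Let us begin with the bonds that have to be made and broken. C5-C9 forms. C5-C2 drops to a single bond, and C4-C9 drops to a single bond.

Now read the reactant with me, one atom at a time. C5 is a methylene end, doubly bonded to C2. C2 also carries an isopropyl group and is bonded to the carbon that bears the protonated oxygen. That carbon is bonded to C4, a member of the cyclopentene ring, and C4 is doubly bonded to C9. The formal positive charge stands on the oxygen.

Then read the product in the same way. The oxygen is a hydroxyl group on a carbon that is doubly bonded to C4. C9 carries a hydrogen and is bonded to C5, and the formal positive charge stands on C2. The product as drawn holds two five-membered rings that share one bond.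

The step drawn here, read from left to right, is a Nazarov cyclisation.

We need two conventions in place ahead of any number. What follows is electronic energy at B3LYP-D3(BJ)/def2-SVP in the gas phase, with each barrier counted from the minimum at the reactant end of the path, wherever nothing else is named. By bond order is meant the Wiberg bond order in the IAO basis.

The path has a single stage. We can therefore walk along it in one go, from the reactant end towards the product end. The atoms to watch are C5 and C9, the pair that has to join. In the calculation, at 3% of the stretch of the path in which the bonds change, the electronic energy at B3LYP-D3(BJ)/def2-SVP in the gas phase is 6.4 kcal/mol above the minimum at the reactant end of the path, with C5-C9 at 2.69 Å (bond order 0.10).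

Next comes the transition state, and you can ask three things about it. Where does it lie? The transition state comes at 48% of the stretch of the path in which the bonds change. Is that early or late, and how far has the forming bond come there? Early or late is judged here by the bond order: the forming bond has come 40% of its way at the transition state (early under 40%, late over 60%), which makes it central; the place on the way, in per cent of the stretch, is a second measure. How high does the path climb to reach it? The climb comes out as a barrier of 14.0 kcal/mol in electronic energy above the minimum at the reactant end of the path at B3LYP-D3(BJ)/def2-SVP in the gas phase. Beside it stands a barrier of 14.0 kcal/mol in electronic energy above the minimum at the reactant end of the path at ωB97M-V/def2-TZVP//B3LYP-D3(BJ)/def2-SVP in the gas phase.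

Where in the stretch does C5-C9 reach the middle of its change? C5-C9 is half changed at 54% of the stretch of the path in which the bonds change.

Now go back to C5 and C9 once again. Past the saddle point, at 98% of the stretch of the path in which the bonds change, the electronic energy at B3LYP-D3(BJ)/def2-SVP in the gas phase is 2.8 kcal/mol below the minimum at the reactant end of the path, with C5-C9 at 1.57 Å (bond order 0.94).

The point at 98% of that stretch is not the path's end: its energy stands 6.6 kcal/mol above the minimum at the product end of the path. For this step the calculation finds a reaction energy that comes to -9.4 kcal/mol in electronic energy between the minima at the two ends of the path at B3LYP-D3(BJ)/def2-SVP in the gas phase.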